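`COC(=O)c1ccc(/[N:6]=[CH:2]/[O:9][C:5](C)=O)cc1`

One bond forms and one breaks in this reaction: N6-C5 forms and O9-C5 breaks, and the acetyl unit built on C5 moves from O9 to N6. In the same step C2-O9 rises to a double bond and C2-N6 drops to a single bond. C2 stays bonded to both N6 and O9 on each side of the arrow, and C5 keeps its methyl group and its carbonyl oxygen. The 4-(methoxycarbonyl)phenyl member shows the whole change: `COC(=O)c1ccc(/[N:6]=[CH:2]/[O:9][C:5](C)=O)cc1>>COC(=O)c1ccc([N:6]([CH:2]=[O:9])[C:5](C)=O)cc1`. All four members carry the same labels on these reacting atoms.

What differs is the aryl group on N6, the one reacting atom bonded to the benzene ring. In `COC(=O)c1ccc(/[N:6]=[CH:2]/[O:9][C:5](C)=O)cc1`, `C[C:5](=O)[O:9]/[CH:2]=[N:6]/c1ccc(C(F)(F)F)cc1` and `C[C:5](=O)[O:9]/[CH:2]=[N:6]/c1ccc(C(C)=O)cc1` the substituent stands para to the ring carbon bearing N6; in `CC(=O)O/C=N/c1cccc(C(F)(F)F)c1` it stands meta to that carbon. In every member the ring lies between the substituent and the reacting atoms. The members also fall into two pairs by the atom that joins the substituent to the ring. The 4-(methoxycarbonyl)phenyl and 4-acetylphenyl members have a carbonyl carbon there, and the 4-(trifluoromethyl)phenyl and 3-(trifluoromethyl)phenyl members have a carbon with three fluorines, the two differing only in its place on the ring.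

How high is the barrier to this shift, and does it change with the group on N6? For the energies that come, barriers are counted from the reactant at its lowest located minimum; unless something else is named they are given in electronic energy, in the gas phase, at ωB97M-V/def2-TZVP//B3LYP-D3(BJ)/def2-SVP. The four barriers come out, in rising order of the barrier in electronic energy above the reactant at its lowest located minimum at ωB97M-V/def2-TZVP//B3LYP-D3(BJ)/def2-SVP in the gas phase: the 4-(methoxycarbonyl)phenyl member, 24.9 kcal/mol, and the 4-acetylphenyl member, 24.9 kcal/mol, and the 3-(trifluoromethyl)phenyl member, 25.0 kcal/mol, and the 4-(trifluoromethyl)phenyl member, 25.2 kcal/mol, about the same. The members span a range of 0.3 kcal/mol between the lowest and the highest value of the barrier in electronic energy above the reactant at its lowest located minimum at ωB97M-V/def2-TZVP//B3LYP-D3(BJ)/def2-SVP in the gas phase in the series.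

Which other quantity changes from member to member? One candidate lies at the far side of the arrow, where N6 carries both C2 and C5, as `COC(=O)c1ccc(N(C=O)C(C)=O)cc1` draws it. The members line up, in rising order of the reaction energy in electronic energy between the separate, relaxed molecules of the two sides at ωB97M-V/def2-TZVP//B3LYP-D3(BJ)/def2-SVP in the gas phase: the 3-(trifluoromethyl)phenyl member, -11.1 kcal/mol, and the 4-acetylphenyl member, -10.9 kcal/mol, and the 4-(trifluoromethyl)phenyl member, -10.7 kcal/mol, about the same; the 4-(methoxycarbonyl)phenyl member, -9.5 kcal/mol.

Then the saddle point itself: what distances separate C5 from its two partners, N6 and O9, in each member? The optimised structures have 1.95 Å for N6-C5 and 1.83 Å for O9-C5 at the transition state of the 4-(methoxycarbonyl)phenyl member, and 1.94 Å for N6-C5 and 1.83 Å for O9-C5 at the transition state of the 3-(trifluoromethyl)phenyl member. Beside these stand 1.95 Å for N6-C5 and 1.84 Å for O9-C5 at the transition state of the 4-(trifluoromethyl)phenyl member, and 1.95 Å for N6-C5 and 1.83 Å for O9-C5 at the transition state of the 4-acetylphenyl member.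

Distances are one measure of the saddle point, and bond orders are another. By bond order is meant the Wiberg bond order in the IAO basis, at B3LYP-D3(BJ)/def2-SVP. Where on the way from reactant to product does the saddle point stand? The transition state is central in all four members. In figures, on average the two forming and breaking bonds stand at 46% of their change in bond order at the transition state of the 4-(methoxycarbonyl)phenyl member, and on average the two forming and breaking bonds stand at 46% of their change in bond order at the transition state of the 3-(trifluoromethyl)phenyl member. Likewise on average the two forming and breaking bonds stand at 46% of their change in bond order at the transition state of the 4-(trifluoromethyl)phenyl member, and on average the two forming and breaking bonds stand at 46% of their change in bond order at the transition state of the 4-acetylphenyl member.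

How evenly do N6-C5 and O9-C5 change on the way to that point? The calculation assigns a synchronicity of 0.80 at the transition state of the 4-(methoxycarbonyl)phenyl member and a synchronicity of 0.80 at the transition state of the 3-(trifluoromethyl)phenyl member. The remaining pair carries a synchronicity of 0.79 at the transition state of the 4-(trifluoromethyl)phenyl member and a synchronicity of 0.80 at the transition state of the 4-acetylphenyl member.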